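I begin with the drawing: `CC(=O)[C:3]#[N+:2][O-:6].CC(C)[C:4]#[C:5]C>>CC(=O)[c:3]1[n:2][o:6][c:4](C(C)C)[c:5]1C`. An acetyl group sits on C3, the carbon end of the dipole. C3 is joined to N2, and N2 is joined to O6. N2 carries the plus charge and O6 the minus charge. In the other molecule C4 and C5 share the triple bond. C4 bears an isopropyl group and C5 bears a methyl group. So each reacting carbon of the triple bond has one alkyl group. Two bonds must form: C3-C5 and O6-C4. The product has a ring of five atoms: C3, N2, O6, C4 and C5. The acetyl group stays on C3.

The step drawn here, read from left to right, is a 1,3-dipolar cycloaddition of a nitrile oxide to an alkyne.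

From these structures one would expect the triple bond to have to bend on the way up. The forecaster reasoned that the two alkyl groups would push the barrier up at both forming bonds. The acetyl group should help by lowering the frontier orbitals of the dipole. For the overall step, the forecaster reasoned that two pi bonds become two sigma bonds. It expected the new ring to make the step run downhill. The weak nitrogen-oxygen bond in the ring should take back part of that gain.

Now I want numbers. What follows is electronic energy at ωB97M-V/def2-TZVP on geometries from B3LYP-D3(BJ)/def2-SVP in the gas phase wherever nothing else is named, with each barrier counted from the separated molecules.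

I start with the bare saddle point. The calculation gives a barrier of 13.6 kcal/mol in electronic energy above the separated molecules at ωB97M-V/def2-TZVP//B3LYP-D3(BJ)/def2-SVP in the gas phase. The blind forecast of 14.0 kcal/mol for the barrier in electronic energy above the separated molecules at ωB97M-V/def2-TZVP//B3LYP-D3(BJ)/def2-SVP in the gas phase came out 0.4 kcal/mol too high, which counts as a hit.

Next I bring in zero-point energy. This kind of energy brings a barrier of 14.4 kcal/mol in electronic energy with zero-point energy above the separated molecules at ωB97M-V/def2-TZVP//B3LYP-D3(BJ)/def2-SVP in the gas phase. I go on to enthalpy. Here I read a barrier of 13.9 kcal/mol in enthalpy above the separated molecules at ωB97M-V/def2-TZVP//B3LYP-D3(BJ)/def2-SVP in the gas phase.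

The free energy of activation is the difference in Gibbs free energy between the saddle point and the separated molecules, at a stated temperature and standard state. I write down a barrier of 27.7 kcal/mol in free energy (harmonic, 1 atm) above the separated molecules at ωB97M-V/def2-TZVP//B3LYP-D3(BJ)/def2-SVP in the gas phase. Going from electronic energy to free energy (harmonic, 1 atm) at B3LYP-D3(BJ)/def2-SVP in the gas phase raises the barrier, counted from the separated molecules, by 14.1 kcal/mol.

Then the low modes. Their treatment brings a barrier of 28.1 kcal/mol in free energy (low modes after Grimme, 1 atm) above the separated molecules at ωB97M-V/def2-TZVP//B3LYP-D3(BJ)/def2-SVP in the gas phase.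

The standard state is my last switch. The harmonic treatment now stands at a barrier of 25.8 kcal/mol in free energy (harmonic, 1 M) above the separated molecules at ωB97M-V/def2-TZVP//B3LYP-D3(BJ)/def2-SVP in the gas phase. The low-mode treatment stands at a barrier of 26.2 kcal/mol in free energy (low modes after Grimme, 1 M) above the separated molecules at ωB97M-V/def2-TZVP//B3LYP-D3(BJ)/def2-SVP in the gas phase.

Where does the step lead? The path ends with a reaction energy in electronic energy between the minima at the two ends of the path at ωB97M-V/def2-TZVP//B3LYP-D3(BJ)/def2-SVP in the gas phase that comes to -82.9 kcal/mol. The geometry method returns a reaction energy in electronic energy between the minima at the two ends of the path at B3LYP-D3(BJ)/def2-SVP in the gas phase that comes to -76.6 kcal/mol. The separate molecules give a reaction energy in electronic energy between the separate, relaxed molecules of the two sides at ωB97M-V/def2-TZVP//B3LYP-D3(BJ)/def2-SVP in the gas phase that comes to -88.0 kcal/mol. The blind forecast of -65.0 kcal/mol for the reaction energy in electronic energy between the separate, relaxed molecules of the two sides at ωB97M-V/def2-TZVP//B3LYP-D3(BJ)/def2-SVP in the gas phase came out 23.0 kcal/mol too high.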